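The ring of atoms in which the bonds change can be traced in the reaction as drawn, `C[C:3](=[O:2])/[CH:8]=[CH:9]/C(F)(F)F.C1C[CH:4]=[CH:6]O1>>C[C:3]1=[CH:8][C@H:9](C(F)(F)F)[C@H:4]2CCO[C@H:6]2[O:2]1`. At the saddle point the reacting atoms O2, C3, C8, C9, C4 and C6 form a ring of six atoms. As drawn, from left to right, this step is a hetero-Diels-Alder reaction of a heterodiene with an alkene. In `C[C:3](=[O:2])/[CH:8]=[CH:9]/C(F)(F)F`, C3 bears a methyl group and a double bond to O2, C8 and C9 share a double bond, and C9 carries the trifluoromethyl group. In `[CH:4]1=[CH:6]OCC1`, C4 and C6 share a double bond inside a five-membered ring, and C6 is bonded to the ring oxygen. Two new bonds form: C9-C4 and O2-C6. C3-O2 drops to a single bond, C8-C3 rises to a double bond, C9-C8 drops to a single bond, and C4-C6 drops to a single bond. This saddle point is exo: the rest of the dienophile's ring, the ring that holds C4 and C6, points away from the diene's two inner carbons, C8 and C3.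

The saddle point and the minima on both sides were optimised at B3LYP-D3(BJ)/def2-SVP in gas phase, and every other level here is a single point on those geometries. How high is the barrier at the level of the optimisation, and what number does each of the other levels give for this saddle point? Here, energies are given in electronic energy at B3LYP-D3(BJ)/def2-SVP in the gas phase and a barrier is counted from the separated molecules, unless something else is named. The optimised saddle point has a barrier that comes to 10.7 kcal/mol above the separated molecules, in electronic energy at B3LYP-D3(BJ)/def2-SVP in the gas phase. A single point on these geometries gives a barrier that comes to 19.1 kcal/mol above the separated molecules, in electronic energy at B3LYP/6-31G(d)//B3LYP-D3(BJ)/def2-SVP in the gas phase. The second single point, with another functional and another basis set, yields a barrier that comes to 13.8 kcal/mol above the separated molecules, in electronic energy at PBE0-D3(BJ)/def2-TZVP//B3LYP-D3(BJ)/def2-SVP in the gas phase.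

What about the two ends of the step, the separated reactants and the product? The optimised minima have a reaction energy of -39.8 kcal/mol between the separate, relaxed molecules of the two sides, in electronic energy at B3LYP-D3(BJ)/def2-SVP in the gas phase. For the same minima, the first single point gives a reaction energy of -29.9 kcal/mol between the separate, relaxed molecules of the two sides, in electronic energy at B3LYP/6-31G(d)//B3LYP-D3(BJ)/def2-SVP in the gas phase. The second single point yields a reaction energy of -41.4 kcal/mol between the separate, relaxed molecules of the two sides, in electronic energy at PBE0-D3(BJ)/def2-TZVP//B3LYP-D3(BJ)/def2-SVP in the gas phase.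

How far, then, does each barrier lie from that of the optimisation level? Going from B3LYP-D3(BJ)/def2-SVP to B3LYP/6-31G(d)//B3LYP-D3(BJ)/def2-SVP, in electronic energy in the gas phase, raises the barrier, counted from the separated molecules, by 8.4 kcal/mol. In turn, going from B3LYP-D3(BJ)/def2-SVP to PBE0-D3(BJ)/def2-TZVP//B3LYP-D3(BJ)/def2-SVP, in electronic energy in the gas phase, raises the barrier, counted from the separated molecules, by 3.1 kcal/mol.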